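`CC[N:8]=[N+:3]=[N-:7].C/[CH:9]=[CH:4]/[N+](=O)[O-]>>CC[N:8]1[N:3]=[N:7][C@H:4]([N+](=O)[O-])[C@H:9]1C`

`CC[N:8]=[N+:3]=[N-:7].C/[CH:9]=[CH:4]/C>>CC[N:8]1[N:3]=[N:7][C@@H:4](C)[C@@H:9]1C`

One class holds both reactions shown: taken from left to right as drawn, either one is a 1,3-dipolar cycloaddition of an azide to an alkene.

The one change between the two structures is the group on C4: the nitro member has a nitro group there, the methyl member a methyl group. On the left-hand side of each reaction stand two separate molecules. One is ethyl azide, with an ethyl group on N8 at the end of the chain N8, N3, N7, a formal positive charge on N3 and a formal negative charge on N7. The other is an alkene with its double bond between C9 and C4, a methyl group on C9 and the varied group on C4. On the right-hand side stands one molecule with a ring of five atoms: N8, N3, N7, C4 and C9. It has two bonds that the left-hand side lacks: N8-C9 forms and N7-C4 forms. No bond is gone entirely. N8-N3 drops to a single bond and C9-C4 drops to a single bond, and the formal charges on N3 and N7 are gone. On both sides the varied group sits directly on C4, an atom whose bonds change: on the alkene at the left, on the ring at the right.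

The four numbers rest on the structures optimised at B3LYP-D3(BJ)/def2-SVP; both reaction energies are defined alike: the difference between the separate, relaxed molecules of the two sides, with the left-hand side subtracted; which member has the lower, that is the more negative, reaction energy is said only for differences above 1.0 kcal/mol; the four reaction energies are electronic energies, computed for the gas phase. The reaction energies at B3LYP/def2-SVP are -19.3 kcal/mol (the nitro member) and -22.1 kcal/mol (the methyl member); the two differ by 2.8 kcal/mol, with the methyl member the lower. At B3LYP-D3(BJ)/def2-SVP, -26.5 kcal/mol is computed as the reaction energy of the nitro member, -29.0 kcal/mol as that of the methyl member: the methyl member is lower in reaction energy by 2.5 kcal/mol. On paper, the methyl member's reaction forwards and the nitro member's backwards add up to an exchange, whose energy is the methyl member's reaction energy less the nitro member's. The nitro member's reaction energy shifts by -7.2 kcal/mol between B3LYP/def2-SVP and B3LYP-D3(BJ)/def2-SVP; the methyl member's shifts by -6.9 kcal/mol; that takes the difference from -2.8 kcal/mol to -2.5 kcal/mol: a change of 0.3 kcal/mol. Within the class (490 counted pairs from 505 reactions), a reaction energy shifts by 7.2 kcal/mol in the median, a difference by 0.7 kcal/mol (sizes only); eight in ten differences change by 1.2 kcal/mol at most; a lower member can be named at B3LYP/def2-SVP in 353 pairs: at B3LYP-D3(BJ)/def2-SVP the same member is lower in 310, the other in none, and the call is too close in 43; this pair is part of that count. In the case of one more pair from this class, take the difference as it stands at B3LYP/def2-SVP and use that value at B3LYP-D3(BJ)/def2-SVP: eight pairs out of ten stay within 1.2 kcal/mol; the ranking is kept in 310 of 353 ranked pairs; one reaction energy alone shifts by 7.2 kcal/mol in the median, at least double the 0.7 kcal/mol of a difference; whether either level is right in itself, these counts do not say. The rule, applied to this pair, misses by 0.3 kcal/mol, within the 1.2 kcal/mol allowed; and the methyl member keeps the lower reaction energy from B3LYP/def2-SVP to B3LYP-D3(BJ)/def2-SVP.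

How often such an estimate holds was counted on some computed cases of the class; for further cases it may hold less often.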